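Let us begin with what the forecaster could see, and what it could not. It had the structures, the bonds that change, the level, the medium and the question in front of it, and it had no number of the calculation at all. Here is the step on the board: `O=[N+:7]([O-])[C@H:8](c1ccncc1)[C:3](=[O:1])[O-:9]>>[O:1]=[C:3]=[O:9].[O-][N+:7]([O-])=[CH:8]c1ccncc1`. As drawn, from left to right, this step is a loss of carbon dioxide from a nitroacetate anion.

Let us read the drawing from left to right, taking our time. C8 carries a hydrogen, the nitro group through N7, a pyridine ring joined at the carbon opposite the ring nitrogen, and the carboxylate carbon C3. C3 holds O1 and O9, and the drawing puts the negative charge of the carboxylate on O9. N7 bears a formal positive charge, and one of its oxygens bears a formal negative charge. On the right stand carbon dioxide and `[O-][N+:7]([O-])=[CH:8]c1ccncc1`. The one bond that breaks is C3-C8. C8-N7 rises to a double bond, the double bond from N7 to oxygen drops to a single bond, and O9-C3 rises to a double bond.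

The forecaster reasoned that the electron pair of the breaking bond would stay on C8. It thought that the nitro group would take up the charge arriving at C8, and that the pyridyl ring should help in the same direction. The forecaster argued that two such groups on one carbon should leave the departing fragment well stabilized. The forecaster expected this to ease the barrier for a carbon-carbon cleavage. It reasoned that a sigma bond would still have to break, and it expected that cost to remain in the barrier. The forecaster pictured C3-C8 stretched well beyond its normal length at the transition state. The forecaster expected the charge transfer to the nitro group to be incomplete at that point, and it expected the carbon dioxide fragment to be only partly linear. The forecaster concluded that the transition state would be central.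

Now we turn to the calculation, and we take the geometry of the path. The path has a single stage. The breaking bond is the place to start: the optimised structures have a C3-C8 distance of 1.59 Å at the reactant end of the path and a C3-C8 distance of 2.11 Å at the transition state. The forecast of 2.10 Å for C3-C8 was 0.01 Å too short, which counts as a hit.

Let us fix our terms at the board: by bond order is meant the Wiberg bond order in the IAO basis, by charge the IAO charge, at B3LYP-D3(BJ)/ma-def2-SVP (with p functions on hydrogen). The calculation has a bond order of 0.33 for C3-C8 at the transition state, with a bond order of 1.13 for C8-N7 beside it. On the carbon dioxide side we write a bond order of 1.74 for O9-C3 and a bond order of 1.75 for O1-C3. C3-C8 stands at 62% of its change in bond order. That brings us to where the transition state stands on the path. The blind forecast that the transition state would be central does not hold: the transition state is late.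

Two pairs of charges deserve a place next to these bond orders. The carbon that leaves with the two oxygens has 0.52 e on C3 at the reactant end of the path and 0.61 e on C3 at the transition state. The carbon that stays with the ring has -0.13 e on C8 at the reactant end of the path and -0.21 e on C8 at the transition state.

Now we come to the energies. Energies are given in electronic energy at ωB97M-V/def2-TZVP//B3LYP-D3(BJ)/ma-def2-SVP (with p functions on hydrogen) in a conductor-like polarizable continuum model of water and a barrier is counted from the reactant at its lowest located minimum, unless something else is named; the geometries were optimised in that medium too. For the whole step we write down a reaction energy that comes to 6.2 kcal/mol in electronic energy between the separate, relaxed molecules of the two sides at ωB97M-V/def2-TZVP//B3LYP-D3(BJ)/ma-def2-SVP (with p functions on hydrogen) in a conductor-like polarizable continuum model of water. What does the continuum do to the climb? Going from the gas phase to a conductor-like polarizable continuum model of water at B3LYP-D3(BJ)/ma-def2-SVP (with p functions on hydrogen), both on the geometries optimised in a conductor-like polarizable continuum model of water, in electronic energy, raises the barrier, counted from the reactant at its lowest located minimum, by 9.3 kcal/mol. And how high is the barrier itself? Level after level on the same structures (the saddle point and the minima on both sides, from B3LYP-D3(BJ)/ma-def2-SVP (with p functions on hydrogen)), the barrier in electronic energy above the reactant at its lowest located minimum in a conductor-like polarizable continuum model of water reads 9.2 kcal/mol at B3LYP-D3(BJ)/ma-def2-SVP (with p functions on hydrogen), 11.4 kcal/mol at M06-2X/def2-TZVP, 9.4 kcal/mol at PBE0-D3(BJ)/def2-TZVP, 12.0 kcal/mol at ωB97X-D/def2-TZVP and 13.3 kcal/mol at ωB97M-V/def2-TZVP. The blind forecast of 24.0 kcal/mol for the barrier in electronic energy above the reactant at its lowest located minimum at ωB97M-V/def2-TZVP//B3LYP-D3(BJ)/ma-def2-SVP (with p functions on hydrogen) in a conductor-like polarizable continuum model of water was 10.7 kcal/mol too high.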